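In `CC(=O)[C:8]#[N+:1][O-:6].c1csc([CH:9]=[CH2:3])c1>>CC(=O)[C:8]1=[N:1][O:6][C@@H:9](c2cccs2)[CH2:3]1`, an acetyl group sits on C8, the carbon end of the nitrile oxide `CC(=O)[C:8]#[N+:1][O-:6]`, and a thiophene ring, joined through the carbon next to its sulfur, sits on C9 of the alkene `[CH2:3]=[CH:9]c1cccs1`. The step drawn here, read from left to right, is a 1,3-dipolar cycloaddition of a nitrile oxide to an alkene. The three atoms of the nitrile oxide run C8, N1, O6: C8 is triple-bonded to N1, which carries a formal positive charge, and O6 at the other end carries a formal negative charge. In the alkene, C3 is a methylene end with two hydrogens, and C9 carries one hydrogen beside the thiophene ring. The product side holds one molecule, `CC(=O)[C:8]1=[N:1][O:6][C@@H:9](c2cccs2)[CH2:3]1`, and it has no formal charges. Two bonds are new there: C8-C3 forms between the carbon bearing the acetyl group and the methylene end, and O6-C9 forms between the oxygen and the carbon bearing the thiophene ring. No bond breaks as drawn. C3-C9 drops to a single bond, and C8-N1, triple on the reactant side, is drawn double on the product side. The new ring has five atoms, in the order C8, N1, O6, C9, C3. C9 is a stereocentre in the product, drawn in one configuration. The class is one in which two molecules become one; the level is B3LYP-D3(BJ)/def2-SVP in the gas phase, for geometries and harmonic frequencies too; for both reaction energies the reactant side's energy is taken off the product side's: a difference between the separate, relaxed molecules of the two sides; 298.15 K, every species an ideal gas at 1 atm. This step has an electronic reaction energy of -43.9 kcal/mol; in free energy it stands at -27.0 kcal/mol: a correction of +16.9 kcal/mol. By itself the entropy term is +14.0 kcal/mol: of two molecules' translation and rotation only one molecule's is left in the product; zero-point energy and thermal enthalpy make up the other +2.9 kcal/mol of the correction. Over 22,021 computed steps of every class in which two molecules become one (up to 28 non-hydrogen atoms), the corrections centre on a median of +18.1 kcal/mol, with four in five between +16.1 kcal/mol and +19.7 kcal/mol; for a step whose class is not counted, that gives: electronic reaction energy plus 18.1 kcal/mol, margin 2.0 kcal/mol. The margin is too narrow for some kinds of joining, though, whose correction is only about 15 kcal/mol. +17.3 kcal/mol is the median correction of 1,539 counted steps of this one class; four in five of them lie from +15.4 kcal/mol to +18.5 kcal/mol; this step's own correction lies inside that range. Knowing the class sharpens the estimate: add 17.3 kcal/mol to the electronic reaction energy of a further step to reach the one in free energy, margin 1.9 kcal/mol (how far that range reaches from its median); neither margin says how accurate a reaction energy is at this level: each measures the spread of the correction. On this step the coarser rule gives -25.8 kcal/mol against -27.0 kcal/mol computed: 1.2 kcal/mol apart, inside the coarser rule's margin of 2.0 kcal/mol. By the class's median, -43.9 kcal/mol plus 17.3 kcal/mol, the estimate for this step is -26.6 kcal/mol: a gap of 0.4 kcal/mol to the computed -27.0 kcal/mol, inside the class's margin of 1.9 kcal/mol; here the class's rule comes nearer. For steps of this kind the more reliable ωB97M-V/def2-TZVP puts the electronic reaction energy about 7 kcal/mol lower than B3LYP-D3(BJ)/def2-SVP does, which would make it about -51 kcal/mol for this step.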